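The groups on and next to the reacting atoms can be read directly from the reaction as drawn: `Br[C:3]#[N+:2][O-:1].Cc1cccc(/[CH:7]=[N:8]/C)c1>>Cc1cccc([C@@H:7]2[O:1][N:2]=[C:3](Br)[N:8]2C)c1`. The step drawn here, read from left to right, is a 1,3-dipolar cycloaddition of a nitrile oxide to an imine.

The nitrile oxide, `[O-:1][N+:2]#[C:3]Br`, is a chain of O1, N2 and C3. O1 carries a formal negative charge and is bonded to N2 alone. N2 carries a formal positive charge and is joined to C3 by a triple bond. The one other substituent on C3 is a bromine atom. The imine, `C/[N:8]=[CH:7]/c1cccc(C)c1`, has its double bond between C7 and N8. C7 carries a hydrogen atom and an aromatic ring, and that ring has a methyl group meta to the carbon bonded to C7. N8 carries a methyl group and has no other substituent.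

Two bonds form, and each joins an end of the nitrile oxide to an end of the imine. C3-N8 is the new bond between the nitrile oxide carbon and the imine nitrogen. O1-C7 is the new bond between the oxygen and the imine carbon. Within the nitrile oxide, C3-N2 drops to a double bond. Within the imine, N8-C7 drops to a single bond. O1-N2 is drawn as a single bond on both sides of the reaction.

The product, `Cc1cccc([C@@H:7]2[O:1][N:2]=[C:3](Br)[N:8]2C)c1`, holds a new five-membered ring of C7, O1, N2, C3 and N8, and it has no formal charges. In this ring C3 bears the bromine atom, N8 bears its methyl group, and C7 is a stereocentre bearing the hydrogen atom and the aromatic ring.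

Barriers from the separated molecules, in electronic energy, in the gas phase, on geometries optimised at B3LYP-D3(BJ)/def2-SVP. Between B3LYP-D3(BJ)/def2-SVP and ωB97M-V/def2-TZVP this step's barrier moves by +4.6 kcal/mol: from 3.6 kcal/mol to 8.2 kcal/mol. Eight of ten of the 50 steps of its class computed alike show a move between +3.3 kcal/mol and +5.4 kcal/mol, with a median of +4.3 kcal/mol: this step lies inside that span. Add the class's median to a barrier at B3LYP-D3(BJ)/def2-SVP: in eight of ten or more of these steps the sum lay within 1.1 kcal/mol of the barrier at ωB97M-V/def2-TZVP; on a next step of the class allow for as much. On this step itself 3.6 kcal/mol with the median added gives 7.9 kcal/mol, 0.3 kcal/mol from the 8.2 kcal/mol at ωB97M-V/def2-TZVP: within that allowance; with nothing added the two barriers lie 4.6 kcal/mol apart; this step is one of the 50 steps counted.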